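Which groups sit on or next to the reacting atoms? In the nitrile `CC[C:4]#[N:1]` the carbon C4 carries an ethyl group and is triply bonded to N1. In the amine `C[NH:8][CH:2](C)[CH3:5]` the nitrogen N8 bears a methyl group and one hydrogen, and it is bonded to C2. C2 in turn holds two methyl groups; one of them is C5, which carries H5.

Which bonds have to change? The labelled reaction is `CC[C:4]#[N:1].C[NH:8][CH:2](C)[CH3:5]>>C[CH:2]=[CH2:5].CC/[C:4](=[N:1]/[H])[NH:8]C`. N8-C4 forms and H5-N1 forms. C5-H5 breaks and C2-N8 breaks. In the products, propene `[CH2:5]=[CH:2]C` has C2 and C5 joined by a double bond, and in `[H]/[N:1]=[C:4](/CC)[NH:8]C` the carbon C4 holds both nitrogens, with C4-N1 having dropped from a triple to a double bond. The reacting atoms N1, C4, N8, C2, C5 and H5 make up a ring of six atoms at the transition state.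

What would one expect from the structures alone? The forecaster reasoned that a carbon-nitrogen bond and a carbon-hydrogen bond must both stretch before the new bonds can pay for them. It reasoned that N1 should be a weak base until N8 is bonded to C4, and from both points it expected a costly climb. The forecaster thought that the methyl group on C2 would support positive character there, so that C2-N8 should be long at the saddle point. H5 was expected to sit near the middle between C5 and N1. The forecaster concluded that C2-N8 would be further along than H5-N1.

The saddle point and the energies are the RGD1 data set's: electronic energies at B3LYP-D3/TZVP in the gas phase, each side as the set optimised it, each molecule on its own. The set assigned the saddle point to this reaction with a trained classifier and reports no path followed from it at a DFT level. Bond orders (Wiberg, IAO basis) and IAO charges are ours, at B3LYP-D3(BJ)/def2-SVP on the set's geometries.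

How long are the four bonds at the saddle point? The optimised structure has lengths of 1.55 Å for N8-C4 and 1.27 Å for H5-N1 and 1.47 Å for C5-H5 and 1.75 Å for C2-N8 at the transition state. For the breaking bond at nitrogen, the forecast of 2.05 Å for C2-N8 is 0.30 Å longer than the calculated value. The forecast of 1.35 Å for H5-N1 is 0.08 Å longer than the calculated value and counts as a hit.

How far has each bond come? On the two bonds at N8: N8-C4 has made 70% of its change in bond order, and C2-N8 has made 35% of its change in bond order. Around the hydrogen, C5-H5 and H5-N1 are about equally far along at the transition state. The comparison between cleavage and hydrogen transfer: the blind forecast that C2-N8 would be further along than H5-N1 at the transition state does not hold: H5-N1 is further along than C2-N8 at the transition state; by the shares of their change, 53% for H5-N1 and 35% for C2-N8.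

Where does the saddle point stand between the two sides? By the bond orders, the four forming and breaking bonds have made 54% of their change in bond order on average, and this is a central transition state.

How high is the barrier? The calculation finds a 64.4 kcal/mol barrier above the separate reactants. As to the height, the blind forecast of 48.0 kcal/mol for the barrier lies 16.4 kcal/mol under the calculated value.

How do the two sides compare? Between reactants and products there is a reaction energy that comes to 5.2 kcal/mol. The way back has a reverse barrier above the separate products that comes to 59.1 kcal/mol.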